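`C[C:3](=O)[O:7]/[CH:5]=[C:1](/CC#N)[C:4](C)=[O:9]>>C[C:3](=O)[O:9]/[C:4](C)=[C:1](/CC#N)[CH:5]=[O:7]`

`COC(OC)/[C:1](=[CH:5]/[O:7][C:3](C)=O)[C:4](C)=[O:9]>>COC(OC)/[C:1]([CH:5]=[O:7])=[C:4](\C)[O:9][C:3](C)=O`

Taken from left to right as drawn, the one reaction is a 1,5-shift of an acyl group between the two oxygens of an enol ester of a 1,3-dicarbonyl compound and so is the other.

The cyanomethyl member and the dimethoxymethyl member share their reacting frame: an acetyl carbon, C3, and a chain that runs from O7 through C5, C1 and C4 to O9. On the left-hand side of each reaction stands an enol ester in which C3 is bonded to O7, O7 to C5, and C5 doubly to C1; C1 also bears an acetyl group with C4 as its carbonyl carbon and O9 as its carbonyl oxygen. On the right-hand side stands an enol ester in which C3 is bonded to O9, O9 to C4, and C4 doubly to C1; C5 and O7 now form an aldehyde group on C1. The right-hand side has the bond O9-C3, and O7-C3 is gone. C4-C1 rises to a double bond and C5-O7 rises to a double bond, while O9-C4 drops to a single bond and C1-C5 drops to a single bond. The one group that is changed stands on C1: a cyanomethyl group in the cyanomethyl member, a dimethoxymethyl group in the dimethoxymethyl member. On both sides it sits on an atom whose bonds change, next to C4 and C5, with O7, O9 and C3 further off.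

A difference of 1.0 kcal/mol or less is too close to call; above that, the lower reaction energy is the more negative or less positive one; the four reaction energies are electronic energies, computed for the gas phase; the four numbers rest on the structures optimised at B3LYP-D3(BJ)/def2-SVP; one definition serves both members: right-hand side less left-hand side, taken between the reactant and the product, each at its lowest located minimum.

The cyanomethyl member's reaction energy at B3LYP-D3(BJ)/def2-SVP amounts to 3.8 kcal/mol, the dimethoxymethyl member's to 2.3 kcal/mol; the two differ by 1.5 kcal/mol, with the dimethoxymethyl member the lower.

For the reaction energy at B3LYP-D3(BJ)/def2-TZVP the calculation returns 3.5 kcal/mol for the cyanomethyl member and 3.8 kcal/mol for the dimethoxymethyl member, 0.3 kcal/mol from each other: no lower member is named.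

The difference, the dimethoxymethyl member's reaction energy less the cyanomethyl member's, is what a formal exchange would cost or give: the dimethoxymethyl member's reaction forwards together with the cyanomethyl member's backwards.

Putting B3LYP-D3(BJ)/def2-TZVP in place of B3LYP-D3(BJ)/def2-SVP shifts the cyanomethyl member's reaction energy by -0.3 kcal/mol and the dimethoxymethyl member's by +1.5 kcal/mol; the difference between the two changes by 1.8 kcal/mol, from -1.5 kcal/mol to +0.3 kcal/mol.

In this class, where 309 pairs of 233 reactions are counted, the median shift of a reaction energy is 0.4 kcal/mol in size, the median change of a difference 0.2 kcal/mol; eight in ten differences change by 1.0 kcal/mol or less; of 83 pairs with a lower member at B3LYP-D3(BJ)/def2-SVP, that member is still the lower at B3LYP-D3(BJ)/def2-TZVP in 58, the other one in none, and the call is too close in 25; this pair is part of that count.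

For one more pair from the class, take the difference as it stands at B3LYP-D3(BJ)/def2-SVP and use that value at B3LYP-D3(BJ)/def2-TZVP: eight pairs out of ten stay within 1.0 kcal/mol; the ranking is kept in 58 of 83 ranked pairs; single reaction energies are shifted at least twice as much, 0.4 kcal/mol against 0.2 kcal/mol in the median; what is measured is the change of level, not the error of either level.

This pair: a change of 1.8 kcal/mol in the difference, outside the 1.0 kcal/mol that covers eight pairs in ten; at B3LYP-D3(BJ)/def2-SVP the lower reaction energy belongs to the dimethoxymethyl member; at B3LYP-D3(BJ)/def2-TZVP the call is too close.

How often such an estimate holds was counted on some computed cases of the class; for further cases it may hold less often.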